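The groups at the reacting atoms can be read straight off the drawing: `Fc1ccc([N:8]=[N+:5]=[N-:9])cc1.C[C:2]#[C:6]CO>>C[c:2]1[n:9][n:5][n:8](-c2ccc(F)cc2)[c:6]1CO`. The step drawn here, read from left to right, is a 1,3-dipolar cycloaddition of an azide to an alkyne. The azide `[N-:9]=[N+:5]=[N:8]c1ccc(F)cc1` is a chain of three nitrogens, N8, N5 and N9, and N8, the nitrogen at the aryl end, carries a phenyl ring with a fluorine para to it. N5, in the middle, has the formal positive charge; N9, at the open end, has the formal negative charge and bears no other group. The alkyne `C[C:2]#[C:6]CO` has its triple bond between two carbons that each carry a substituent and no hydrogen: C2 bears a methyl group, and C6 bears a hydroxymethyl group, a methylene with a free hydroxyl on it. Two bonds form, each from an end of the azide chain to a carbon of the triple bond. N8-C6 joins the nitrogen with the aryl ring to the carbon with the hydroxymethyl group. N9-C2 joins the open-end nitrogen to the carbon with the methyl group. N5-N9 and C6-C2 both stand inside the new ring of the product `C[c:2]1[n:9][n:5][n:8](-c2ccc(F)cc2)[c:6]1CO`, a five-membered ring of three nitrogens and two carbons. In it N8 bears the aryl ring, C6 the hydroxymethyl group and C2 the methyl group, while N5 and N9 bear no substituent. Counted from the complex of the two partners: electronic energies, gas phase, geometries from B3LYP-D3(BJ)/def2-SVP throughout. At M06-2X/def2-TZVP this step's barrier is 28.1 kcal/mol, at ωB97M-V/def2-TZVP 25.7 kcal/mol: a move by -2.4 kcal/mol. Among the 34 steps of its class computed alike the median move is -2.3 kcal/mol; between -2.7 kcal/mol and -1.9 kcal/mol lie eight of ten: this step lies inside that span. For a next step computed alike expect the barrier at ωB97M-V/def2-TZVP within 0.4 kcal/mol of its barrier at M06-2X/def2-TZVP plus the class's median: it held in eight of ten or more of these steps. This step's own barriers, 28.1 kcal/mol at M06-2X/def2-TZVP and 25.7 kcal/mol at ωB97M-V/def2-TZVP, differ by 2.4 kcal/mol; once the median is added the distance is 0.1 kcal/mol (the sum: 25.8 kcal/mol): within the allowance. This step is itself among the 34 steps counted.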